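The ring of atoms in which the bonds change can be read straight from the reaction as drawn, `CO[c:8]1[cH:2][cH:3]o[cH:9]1.C1CC([CH:7]=[O:5])C1>>CO[C:8]1=[CH:2][C@H:3]2O[C@@H:9]1[C@H:7](C1CCC1)[O:5]2`: it has six members, running C7, C9, C8, C2, C3, O5, with the first and last of these coming from the aldehyde group of `[O:5]=[CH:7]C1CCC1` and the other four from the furan `CO[c:8]1[cH:2][cH:3]o[cH:9]1`. As drawn, from left to right, this step is a hetero-Diels-Alder reaction of a diene with a heterodienophile. Two bonds form: C9-C7 joins a furan carbon to the carbonyl carbon, and C3-O5 joins the other carbon next to the furan oxygen to the carbonyl oxygen. C7-O5 drops to a single bond, C8-C2 rises to a double bond, and C9-C8 and C2-C3 drop to single bonds. The furan oxygen ends as a bridge between C3 and C9 in the product, `CO[C:8]1=[CH:2][C@H:3]2O[C@@H:9]1[C@H:7](C1CCC1)[O:5]2`. The methoxy group stays on C8 and the cyclobutyl group on C7. The transition state discussed here is the exo one.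

What does it take to reach this saddle point from the separated molecules, and does that quantity remain one number when the kind of energy is changed? Where does the path end, relative to where it began? Every barrier below belongs to one and the same saddle point.

As the convention of this discussion, energies are given in electronic energy at ωB97M-V/def2-TZVP//B3LYP-D3(BJ)/def2-SVP in the gas phase and a barrier is counted from the separated molecules, unless something else is named. On that footing the calculation finds a 19.2 kcal/mol barrier above the separated molecules, in electronic energy at ωB97M-V/def2-TZVP//B3LYP-D3(BJ)/def2-SVP in the gas phase. Zero-point energy is the first term to enter, and with it the step carries a 20.9 kcal/mol barrier above the separated molecules, in electronic energy with zero-point energy at ωB97M-V/def2-TZVP//B3LYP-D3(BJ)/def2-SVP in the gas phase. The barrier, counted from the separated molecules, rises by 1.7 kcal/mol when electronic energy with zero-point energy takes the place of electronic energy at B3LYP-D3(BJ)/def2-SVP in the gas phase.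

The enthalpy of activation is the difference in enthalpy between the transition state and the separated molecules, the heat taken up at constant pressure on reaching that point. For this step the computed value is a 20.1 kcal/mol barrier above the separated molecules, in enthalpy at ωB97M-V/def2-TZVP//B3LYP-D3(BJ)/def2-SVP in the gas phase. The barrier, counted from the separated molecules, moves by 0.9 kcal/mol when enthalpy takes the place of electronic energy at B3LYP-D3(BJ)/def2-SVP in the gas phase: the two values count as about the same.

Free energy comes next, and in its harmonic form the step carries a 34.4 kcal/mol barrier above the separated molecules, in free energy (harmonic, 1 atm) at ωB97M-V/def2-TZVP//B3LYP-D3(BJ)/def2-SVP in the gas phase. The barrier, counted from the separated molecules, rises by 15.2 kcal/mol when free energy (harmonic, 1 atm) takes the place of electronic energy at B3LYP-D3(BJ)/def2-SVP in the gas phase. The treatment of the low modes is the next choice to examine, and it gives a 34.9 kcal/mol barrier above the separated molecules, in free energy (low modes after Grimme, 1 atm) at ωB97M-V/def2-TZVP//B3LYP-D3(BJ)/def2-SVP in the gas phase. The barrier, counted from the separated molecules, rises by 15.7 kcal/mol when free energy (low modes after Grimme, 1 atm) takes the place of electronic energy at B3LYP-D3(BJ)/def2-SVP in the gas phase.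

The standard state is the last choice to consider. With harmonic modes, the molar standard state gives a 32.5 kcal/mol barrier above the separated molecules, in free energy (harmonic, 1 M) at ωB97M-V/def2-TZVP//B3LYP-D3(BJ)/def2-SVP in the gas phase. The barrier, counted from the separated molecules, rises by 13.3 kcal/mol when free energy (harmonic, 1 M) takes the place of electronic energy at B3LYP-D3(BJ)/def2-SVP in the gas phase. With the low modes treated after Grimme, the same standard state gives a 33.0 kcal/mol barrier above the separated molecules, in free energy (low modes after Grimme, 1 M) at ωB97M-V/def2-TZVP//B3LYP-D3(BJ)/def2-SVP in the gas phase. The barrier, counted from the separated molecules, rises by 13.8 kcal/mol when free energy (low modes after Grimme, 1 M) takes the place of electronic energy at B3LYP-D3(BJ)/def2-SVP in the gas phase.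

There remains the end of the path. The step has a reaction energy of -0.3 kcal/mol between the minima at the two ends of the path, in electronic energy at ωB97M-V/def2-TZVP//B3LYP-D3(BJ)/def2-SVP in the gas phase. The path shows a reaction energy of 6.7 kcal/mol between the minima at the two ends of the path, in electronic energy at B3LYP-D3(BJ)/def2-SVP in the gas phase.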